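In `C=[C:6]([O:8]C)/[C:5](O)=[CH:4]\C>>C=[C:6]=[C:5](O)[C@H:4](C)[O:8]C`, the bond to be made is C4-O8 and the bond to be broken is C6-O8. The steps of one class all share one pattern of changing bonds between the same elements; in this step a carbon-oxygen bond forms, a carbon-oxygen bond breaks, a carbon-carbon single bond becomes a double bond and a carbon-carbon double bond becomes a single bond; the members are steps that start from one molecule, taken from two public data sets and computed anew. Membership goes by the changing bonds and by which of them share an atom, not by what else the molecule bears; the largest member has 10 non-hydrogen atoms.

What is the starting molecule? It is a diene, an open chain of five carbons. C6 carries a methylene group by a double bond, and it carries O8, the oxygen of a methoxy group. C5 carries a hydroxyl group and stands between C6, joined by a single bond, and C4, joined by a double bond. C4 carries one hydrogen and a methyl group.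

Where does the methoxy group go? O8 leaves C6 and binds C4, two carbons along the chain, with C5 lying between the two. At the saddle point the reacting atoms C4, C5, C6 and O8 form a ring of four atoms. C5-C4 drops to a single bond, and C5-C6 rises to a double bond.

What is new in the product? C6 is now the central carbon of an allene, double-bonded to the methylene carbon and to C5. C5 is the allene end that bears the hydroxyl group. C4 is now a stereocentre bearing hydrogen, methyl, O8 and C5.

On geometries from B3LYP-D3(BJ)/def2-SVP throughout: electronic energies in the gas phase, with barriers from the minimum at the reactant end of the path.

This step's barrier is 83.6 kcal/mol at B3LYP-D3(BJ)/def2-SVP and 87.1 kcal/mol at ωB97M-V/def2-TZVP: it moves by +3.5 kcal/mol. Eight of ten of the 302 steps of its class computed alike show a move between -1.5 kcal/mol and +4.4 kcal/mol, with a median of +0.7 kcal/mol: this step lies inside that span. Here the allowance outweighs the class's median move, +0.7 kcal/mol; the barrier at ωB97M-V/def2-TZVP of a next step computed alike is estimated by its barrier at B3LYP-D3(BJ)/def2-SVP with the class's median added, give or take 3.7 kcal/mol: eight of ten or more of the counted steps lay inside. For this step the sum of 83.6 kcal/mol and the median is 84.3 kcal/mol; the barrier at ωB97M-V/def2-TZVP is 87.1 kcal/mol, 2.8 kcal/mol away, within the allowance; without the median the distance is 3.5 kcal/mol. This step belongs to the 302 steps counted.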